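`C[C:1](=O)[N:9](C)/[CH:2]=[N:6]/C1CCCC1`

I start with what sits on the reacting atoms. C1 is the carbonyl carbon of an acetyl group. It is attached to N9, and N9 also carries a methyl group. N9 is joined to C2, the one carbon between the two nitrogens. C2 has a hydrogen and a double bond to N6, and N6 carries a cyclopentyl ring. Now I write the whole step down: `C[C:1](=O)[N:9](C)/[CH:2]=[N:6]/C1CCCC1>>C[C:1](=O)[N:6](C1CCCC1)/[CH:2]=[N:9]/C`. As drawn, from left to right, this step is a 1,3-shift of an acyl group between the two nitrogens of an amidine. So C1-N6 forms and C1-N9 breaks. N9-C2 gains double-bond character, and C2-N6 drops to a single bond.

What should this cost? I begin with what a forecaster expected from the structures alone. The forecaster pictured C1 bonded to both nitrogens on the way across. It reasoned that N6 should be a good internal nucleophile and that C1 should be electrophilic. It judged that the geometry should be tight. It also reasoned that the conjugation of the acetyl with N9 would be lost on the way up. Those two costs should make up the climb. And the two ends? The forecaster expected them to lie close in energy. It thought the acetyl beside the cyclopentyl ring on N6 should raise the product slightly. It expected a step that runs slightly uphill.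

Now I fix the convention: barriers are counted from the minimum at the reactant end of the path; unless something else is named they are given in electronic energy, in the gas phase, at ωB97M-V/def2-TZVP//B3LYP-D3(BJ)/def2-SVP. The climb comes out as a 38.7 kcal/mol barrier in electronic energy above the minimum at the reactant end of the path at ωB97M-V/def2-TZVP//B3LYP-D3(BJ)/def2-SVP in the gas phase. The blind forecast of 28.0 kcal/mol for the barrier in electronic energy above the minimum at the reactant end of the path at ωB97M-V/def2-TZVP//B3LYP-D3(BJ)/def2-SVP in the gas phase came out 10.7 kcal/mol too low.

I go on through the kinds of energy, one at a time. Zero-point energy comes next, and I write down a 37.1 kcal/mol barrier in electronic energy with zero-point energy above the minimum at the reactant end of the path at ωB97M-V/def2-TZVP//B3LYP-D3(BJ)/def2-SVP in the gas phase. For enthalpy I have a 36.9 kcal/mol barrier in enthalpy above the minimum at the reactant end of the path at ωB97M-V/def2-TZVP//B3LYP-D3(BJ)/def2-SVP in the gas phase. The harmonic free energy gives a 37.9 kcal/mol barrier in free energy (harmonic, 1 atm) above the minimum at the reactant end of the path at ωB97M-V/def2-TZVP//B3LYP-D3(BJ)/def2-SVP in the gas phase. Treating the low modes after Grimme gives a 37.6 kcal/mol barrier in free energy (low modes after Grimme, 1 atm) above the minimum at the reactant end of the path at ωB97M-V/def2-TZVP//B3LYP-D3(BJ)/def2-SVP in the gas phase. One term remains to settle. The standard state is the reference concentration to which a free energy refers, and for dissolved species that is a molar concentration and not a gas pressure. On that molar footing the harmonic treatment gives a 37.9 kcal/mol barrier in free energy (harmonic, 1 M) above the minimum at the reactant end of the path at ωB97M-V/def2-TZVP//B3LYP-D3(BJ)/def2-SVP in the gas phase. The Grimme treatment on that footing gives a 37.6 kcal/mol barrier in free energy (low modes after Grimme, 1 M) above the minimum at the reactant end of the path at ωB97M-V/def2-TZVP//B3LYP-D3(BJ)/def2-SVP in the gas phase.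

Now I ask where the step leads. I note a reaction energy in electronic energy between the minima at the two ends of the path at B3LYP-D3(BJ)/def2-SVP in the gas phase that comes to 1.9 kcal/mol. I also have a reaction energy in electronic energy between the minima at the two ends of the path at ωB97M-V/def2-TZVP//B3LYP-D3(BJ)/def2-SVP in the gas phase that comes to 2.5 kcal/mol. The blind forecast of 1.5 kcal/mol for the reaction energy in electronic energy between the minima at the two ends of the path at ωB97M-V/def2-TZVP//B3LYP-D3(BJ)/def2-SVP in the gas phase came out 1.0 kcal/mol too low, which counts as a hit.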